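The groups on and next to the reacting atoms can be read off the reaction as drawn: `COC[N:6]=[N+:4]=[N-:3].c1cc(C[C:1]#[CH:9])co1>>COC[n:6]1[n:4][n:3][cH:9][c:1]1Cc1ccoc1`. In the azide on the left, N6 carries a methoxymethyl group, whose methylene carbon stands between N6 and the ether oxygen. N4, in the middle of the three-nitrogen chain, has the formal positive charge; N3, at the end of the chain, has the formal negative charge and carries no substituent. The second molecule is a terminal alkyne. Its end carbon C9 bears a hydrogen, and C1, the other carbon of the triple bond, bears a methylene group. This methylene group links the alkyne to a furan ring, at a ring carbon that is not bonded to the ring oxygen. The two molecules add into one, and no atom leaves. The substituted nitrogen and the substituted alkyne carbon join as the new bond N6-C1 forms, and the two unsubstituted ends join as the new bond N3-C9 forms. What is new in the product is a five-membered ring of N6, N4, N3, C9 and C1, which holds all five reacting atoms, with C9 still bearing its hydrogen. For this reaction's class there is a card (the numbers of one class's reactions, counted together), made from 52 reactions that we computed ourselves; as drawn, each is a 1,3-dipolar cycloaddition of an azide to an alkyne; all of them pair an azide with a terminal alkyne; where a reaction has more than one path, the card counts the one that bonds the substituted carbon of the alkyne to the substituted nitrogen of the azide. What changes across the card's reactions: the group on the azide's nitrogen and the group on the methylene carbon beside a terminal triple bond; apart from that they are drawn alike. At ωB97M-V/def2-TZVP//B3LYP-D3(BJ)/def2-SVP in the gas phase, all energies are electronic; a barrier counts from the separated molecules. With 18.0 kcal/mol as their median, eight of ten of the card's barriers fall between 16.4 kcal/mol and 19.3 kcal/mol. Estimating each member by the median of all the others gives a mean absolute error of 1.1 kcal/mol, and 88% of the members come out within two kcal/mol. Estimated from the other members alone, this reaction's barrier is 18.0 kcal/mol. This reaction's own calculation finds a barrier of 17.9 kcal/mol. Held against the range that eight in ten of the card's barriers fill, this barrier lies inside it. The estimate is 0.1 kcal/mol too high; this miss is smaller than the card's mean error, 1.1 kcal/mol. At the saddle point, N6-C1 spans 2.20 Å to 2.25 Å over the card's middle eight tenths, is estimated at 2.23 Å and calculated at 2.21 Å; N3-C9 spans 2.10 Å to 2.16 Å over the card's middle eight tenths, is estimated at 2.12 Å and calculated at 2.12 Å. Of the two forming bonds, estimate and calculation have the same one as the longer: N6-C1.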